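`C[N+:3](=[CH2:9])[N-:8]C(=O)c1ccccc1.[CH:4]#[CH:7]`

The nitrogen N8 carries a benzoyl group, whose carbonyl carbon is bonded directly to it, and its neighbour N3 carries a methyl group and a methylene end, C9: `C[N+:3](=[CH2:9])[N-:8]C(=O)c1ccccc1.[CH:4]#[CH:7]>>C[N:3]1[CH2:9][CH:4]=[CH:7][N:8]1C(=O)c1ccccc1`. The step drawn here, read from left to right, is a 1,3-dipolar cycloaddition of an azomethine imine to an alkyne. The benzoyl compound is an azomethine imine, a chain of three atoms, C9, N3 and N8, with a formal plus charge on N3 and a formal minus charge on N8. C9 has two hydrogens and is double-bonded to N3. Its partner is the bare alkyne, with one hydrogen on each of C4 and C7 and no other group on either carbon. Two bonds form: C9-C4 joins the methylene carbon to one alkyne carbon, and N8-C7 joins the benzoyl-bearing nitrogen to the other. C9-N3 drops to a single bond. C4-C7, a triple bond in the alkyne, is a double bond in the product. The product carries no formal charges. Its ring has five atoms: N3, C9, C4, C7 and N8. One level serves throughout, B3LYP-D3(BJ)/def2-SVP, and the energies are electronic; each barrier stands above the separated molecules; every structure stays as optimised in the gas phase; a solvent model changes the energy alone. The barrier of this step is 5.4 kcal/mol in the gas phase, 7.0 kcal/mol in a conductor-like polarizable continuum model of toluene: the change of medium shifts the barrier by +1.6 kcal/mol. Looking at all 187 counted steps of this class, the shifts centre on a median of +1.7 kcal/mol, with eight of ten inside +1.0 kcal/mol to +3.0 kcal/mol; this step is one of the counted; it lies within that span. Should a further step of the class come up, to get the barrier in the conductor-like model of toluene, add 1.7 kcal/mol to the one in the gas phase; the margin on that is 1.3 kcal/mol, the span's greatest distance from the median; that margin is on the change of medium alone; more than half of the median shift is margin here (1.3 kcal/mol of 1.7 kcal/mol): the direction carries to a further step, the size much less so. This step's barrier by the rule is 5.4 kcal/mol plus 1.7 kcal/mol, which is 7.1 kcal/mol, and the calculation in the conductor-like model of toluene has 7.0 kcal/mol; the gap, 0.1 kcal/mol, lies inside the margin; without the 1.7 kcal/mol of the rule the gap is 1.6 kcal/mol.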